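`COC(OC)c1cccc[c:6]1[N+:2]#[C-:8]`

One bond to make, C6-C8, and one to break, C6-N2, in `COC(OC)c1cccc[c:6]1[N+:2]#[C-:8]>>COC(OC)c1cccc[c:6]1[C:8]#[N:2]`. As drawn, from left to right, this step is a rearrangement of an isocyanide to a nitrile.

Left side first: a benzene ring of six carbons, with two neighbouring ring carbons substituted and the other four carrying one hydrogen each. C6 is one of the substituted pair. It holds the isocyano group through N2, and N2 is tied to the terminal carbon C8 by a triple bond. Formal charges as drawn: plus on N2, minus on C8, with the molecule neutral overall. N2 is the sole neighbour of C8.

The other substituted ring carbon, right next to C6, bears an acetal carbon with one hydrogen and two methoxy groups. That group carries no labelled atom, and none of its bonds changes. None of the bonds of the benzene ring changes either, and the four ring carbons keep their hydrogens. The reacting atoms are three: C6, N2 and C8. There is no partner molecule, and nothing is added or lost, with the same atoms on both sides.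

New in the product `COC(OC)c1cccc[c:6]1[C:8]#[N:2]` is the C6-C8 bond: C6 now bears a cyano group through its carbon, and N2 is the terminal atom, with no formal charge on it or on C8. The triple bond between those two atoms is drawn on both sides.

Counted from the reactant at its lowest located minimum; in this class one molecule passes through the saddle point; all at B3LYP-D3(BJ)/def2-SVP in the gas phase, the geometries and harmonic frequencies too. Vibrations keep half a quantum each even at absolute zero: the zero-point energy; its change on the way to the saddle point goes into the barrier. The barrier goes from 41.8 kcal/mol in electronic energy to 40.2 kcal/mol with zero-point energy: by -1.6 kcal/mol. In the 192 reactions counted for this class the median correction is -1.6 kcal/mol, four in five from -1.8 kcal/mol to -1.6 kcal/mol. What to try on a further reaction of the class: take off 1.6 kcal/mol, allow a margin of 0.2 kcal/mol; at least four cases in five stayed inside that. Here: 40.2 kcal/mol with the median correction, 40.2 kcal/mol by the calculation: 0.0 kcal/mol apart, inside the margin.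

How often such an estimate holds was counted on some computed cases of the class; for further cases it may hold less often.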